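In `C[C:3](Cl)=[C:7]=O.CC(C)[C:1](C)=[C:4]=O>>CC(C)[C@@:1]1(C)[C:7](=O)[C@:3](C)(Cl)[C:4]1=O` I have to make two new bonds, C3-C4 and C7-C1. I also have two double bonds to deal with. C3-C7 drops to a single bond. C1-C4 drops to a single bond. Nothing else changes its bonding as drawn.

Now I read the partners. In `C[C:3](Cl)=[C:7]=O` the carbon C3 carries a methyl group and a chlorine, and C7 carries the oxygen. In `C[C:1](=[C:4]=O)C(C)C` the carbon C1 carries a methyl group and an isopropyl group, and C4 carries the oxygen. As drawn, from left to right, this step is a [2+2] cycloaddition of two ketenes to a cyclobutane-1,3-dione.

I check the connections atom by atom. C3 goes to C4 of the other molecule. C7 goes to C1. So the ring runs C1, C4, C3, C7 and back to C1. The product `CC(C)[C@:1]1(C)[C:4](=O)[C@@:3](C)(Cl)[C:7]1=O` holds a ring of four carbons. C4 and C7 end up as the two ring carbonyl carbons, with C1 and C3 between them. C3 keeps its methyl group and its chlorine. C1 keeps its methyl group and its isopropyl group. Each new bond joins a carbon with two substituents to a carbon with an oxygen. I commit to that map of the atoms.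

Several things are open. Where on the path does the transition state lie? How high is it? Do C3-C4 and C7-C1 change together, or one after the other? What energy separates the two ends of the path?

I need my terms fixed. Energies are given in electronic energy at B3LYP-D3(BJ)/def2-SVP in the gas phase, unless something else is named, and a barrier is counted from the complex of the two partners. Charges are IAO charges and bond orders are Wiberg bond orders in the IAO basis.

I look at two distances on the path, C3-C4 and C7-C1. 2% into the stretch of the path in which the bonds change, the electronic energy at B3LYP-D3(BJ)/def2-SVP in the gas phase stands at 14.9 kcal/mol above the complex of the two partners; C3-C4 is 2.42 Å long (bond order 0.10), C7-C1 is 3.09 Å long (0.00).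

Next I want the top of the climb. Where is it? The transition state lies at 21% of the stretch of the path in which the bonds change. Judged by how far the bond changes have come, the transition state is early. Which of the new bonds has come further there? C3-C4 is further along than C7-C1 at the transition state. How high is that saddle point? The climb comes out as a barrier in electronic energy above the complex of the two partners at B3LYP-D3(BJ)/def2-SVP in the gas phase that comes to 23.6 kcal/mol. Beside it stands a barrier in electronic energy above the complex of the two partners at ωB97M-V/def2-TZVP//B3LYP-D3(BJ)/def2-SVP in the gas phase that comes to 27.2 kcal/mol.

Now the sequence. Is this one event, or are there several? The path has a single stage. And the two new bonds, do they move as a pair? Along the path C3-C4 changes before C7-C1. Where does each reach the middle of its change? C3-C4 reaches half of its change at 19% of the stretch of the path in which the bonds change, and C7-C1 reaches half of its change at 65% of that stretch.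

I go on to the close of the stretch and read the same two bonds there, C3-C4 and C7-C1. 99% into the stretch of the path in which the bonds change, the electronic energy at B3LYP-D3(BJ)/def2-SVP in the gas phase stands at 5.4 kcal/mol below the complex of the two partners; C3-C4 is 1.53 Å long (bond order 0.92), C7-C1 is 1.70 Å long (0.81). At 99% of that stretch the path is not yet at its end: the energy there lies 24.1 kcal/mol above the minimum at the product end of the path. The step has a reaction energy in electronic energy between the minima at the two ends of the path at B3LYP-D3(BJ)/def2-SVP in the gas phase that comes to -29.5 kcal/mol.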